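The groups around the reacting atoms can be read straight from the drawing: `CCC(=O)c1cc[c:4]([O:7][C:3](SC)=[S:1])cc1>>CCC(=O)c1cc[c:4]([S:1][C:3](SC)=[O:7])cc1`. On the left, C4 is a carbon of a benzene ring, para to a ketone group that bears an ethyl chain. C4 carries O7, and O7 is joined to C3. Besides O7, C3 holds S1 through a double bond and also bears a methylthio group.

Which bonds have to change? C4-S1 forms and C4-O7 breaks. Around C3, O7-C3 rises to a double bond and C3-S1 drops to a single bond. The step drawn here, read from left to right, is a 1,3 shift of an aryl group from oxygen to sulfur in O-aryl thiono compounds.

A careful reader now has to ask what the drawing leaves open. How long are the two bonds at C4 at the saddle point, and how far has each one travelled? Charges are IAO charges and bond orders are Wiberg bond orders in the IAO basis, at B3LYP-D3(BJ)/def2-SVP. The optimised structure, with a single imaginary frequency of 563i cm-1, has lengths of 2.28 Å for C4-S1 and 1.84 Å for C4-O7 at the transition state. For comparison, the reactant has C4-O7 measuring 1.39 Å at the reactant end of the path, and the product has C4-S1 measuring 1.78 Å at the product end of the path.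

Lengths alone leave the bonding unmeasured, so what do the bond orders say? C4-S1 has covered 53% of the way to its product bond order at the transition state, and C4-O7 has covered 54% of the way to its product bond order. How evenly do the two bonds share the change? The calculation finds a synchronicity of 0.99 at the transition state. Along the path the bonds change in one stage. Where does the structure lie between the two ends? The saddle point is central.

What about the bonds at C3? The same structure has O7-C3 with a bond order of 1.42 at the transition state and C3-S1 with a bond order of 1.32.

What happens to the charge on the two heteroatoms as C4 changes partner? S1 carries -0.15 e on S1 at the reactant end of the path, against -0.02 e on S1 at the transition state. O7 carries -0.29 e on O7 at the reactant end of the path, against -0.37 e on O7 at the transition state.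

Only the energies remain: how high is the climb, and where does the step end? Energies are given in free energy (harmonic, 1 atm) at ωB97X-D/def2-TZVP//B3LYP-D3(BJ)/def2-SVP in the gas phase and a barrier is counted from the minimum at the reactant end of the path, unless something else is named. The calculation gives a 40.6 kcal/mol barrier at ωB97X-D/def2-TZVP//B3LYP-D3(BJ)/def2-SVP in the gas phase, in free energy (harmonic, 1 atm), above the minimum at the reactant end of the path. The step closes with a reaction energy of -15.4 kcal/mol at ωB97X-D/def2-TZVP//B3LYP-D3(BJ)/def2-SVP in the gas phase, in free energy (harmonic, 1 atm), between the minima at the two ends of the path.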